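What the forecaster could see was the pair of drawn structures, the two bonds that change and the level and medium that were asked about; no computed number was open to it. The reactant `N#CC[N+:1]1([CH3:9])C[CH-:8]1` is a three-membered ring made of N1, C8 and one methylene carbon. N1 carries a formal positive charge and two groups outside the ring, the methyl carbon C9 and a cyanomethyl group. C8, its neighbour in the ring, carries the formal negative charge. In the product `N#CC[N:1]1C[C@@H:8]1[CH3:9]` both formal charges are gone, the ring is intact, and the methyl group stands on C8. Between the two pictures C9-N1 breaks and C9-C8 forms, and N1, C8 and C9 make up the ring of three reacting atoms at the transition state.

The forecaster reasoned that the disappearance of the charge separation should place the product a long distance below the reactant in energy. It reasoned that a saturated methyl carbon is a poor migrating group, and it expected this group to be weakly bound to N1 and to C8 alike at the transition state. To the forecaster this weak binding would keep the barrier from vanishing. The forecaster argued that the high energy of the reactant and the large release of energy should keep the barrier low all the same. The forecaster inferred that the transition state should resemble the reactant because the product was expected to lie so low. It pictured C9-N1 as stretched but not gone, and it expected C9-C8 to be the longer of the two distances.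

The geometry comes before the energies. In the reactant the calculation gives C9-N1 at 1.46 Å in the reactant as the data set optimised it, and in the product it gives C9-C8 at 1.50 Å in the product as the data set optimised it. At the saddle point it gives 1.77 Å for C9-N1 and 1.98 Å for C9-C8 at the transition state. For what goes beyond distances a convention is needed: by bond order is meant the Wiberg bond order in the IAO basis, by charge the IAO charge, at B3LYP-D3(BJ)/def2-SVP on the data set's geometries. The calculation then gives a C9-N1 bond order of 0.53 at the transition state and a C9-C8 bond order of 0.44. On how far each bond has changed: C9-N1 has made 46% of its change in bond order, and C9-C8 has made 42% of its change in bond order. At the transition state, C9-N1 and C9-C8 are about equally far along. On average the two forming and breaking bonds stand at 44% of their change in bond order at the transition state. The charges describe the same two pictures. The reactant has C8 with a charge of -0.48 e in the reactant as the data set optimised it and N1 with a charge of 0.04 e. The saddle point has C8 with a charge of -0.31 e at the transition state and N1 with a charge of -0.18 e.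

The energies need their convention as well: the level is ωB97X-D3/def2-TZVP in the gas phase and the energies are given in enthalpy, unless something else is named; a barrier is counted from the reactant as the data set optimised it. The data set of Grambow, Pattanaik and Green gives the geometries and the energies at ωB97X-D3/def2-TZVP; ours, on these geometries, are the bond orders, the charges and any energy named at B3LYP-D3(BJ)/def2-SVP; for the saddle point the set checked that the motion of the imaginary mode fits the bonds that change, and it reports no path followed down from it. The data set lists this step in the opposite direction: the side told here as the reactant is the one that it lists as the product, and the barrier told here is counted from the data set's own energies of the saddle point and of that side. For the step as drawn the calculation gives a 50.8 kcal/mol barrier in enthalpy at ωB97X-D3/def2-TZVP in the gas phase (above the reactant as the data set optimised it). Between the two sides it gives a -61.3 kcal/mol reaction energy in enthalpy at ωB97X-D3/def2-TZVP in the gas phase (between the two sides as the data set optimised them). For the way back it gives a reverse barrier in enthalpy at ωB97X-D3/def2-TZVP in the gas phase (above the product as the data set optimised it) that comes to 112.1 kcal/mol.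

The verdicts can now be taken item by item. On the barrier: the blind forecast of 22.0 kcal/mol for the barrier in enthalpy at ωB97X-D3/def2-TZVP in the gas phase (above the reactant as the data set optimised it) lies 28.8 kcal/mol under the calculated value. On the breaking bond: the blind forecast of 2.05 Å for C9-N1 at the transition state is 0.28 Å longer than the calculated value. On the forming bond: the forecast of 2.25 Å for C9-C8 is 0.27 Å longer than the calculated value. On the position of the saddle point: the blind forecast that the transition state would be early does not hold: the saddle point is central.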